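`C[n:5]1[n:8][n:3][c:6](-c2ccc(-c3ccco3)o2)[n:4]1`

The starting ring holds five atoms, four of them nitrogen and one carbon. A methyl group sits on N5, and C6 carries a furan ring, which in turn bears a second furan ring. The ring atoms N3, N4 and N8 carry no substituent.

The step as drawn is `C[n:5]1[n:8][n:3][c:6](-c2ccc(-c3ccco3)o2)[n:4]1>>C[N-:5][N+:4]#[C:6]c1ccc(-c2ccco2)o1.[N:8]#[N:3]`. The step drawn here, read from left to right, is a loss of dinitrogen from a 2,5-disubstituted tetrazole to a nitrile imine. Two bonds break, C6-N3 and N5-N8. N3 and N8 leave as dinitrogen, while N5, N4 and C6 stay joined in a chain that keeps the methyl group and the furan rings.

What should such a step cost, and how should it run? The forecaster reasoned that opening the ring should be costly. It argued that two ring bonds would be lost before the new triple bonds were in place, and it thought the gain from dinitrogen would arrive mostly past the transition state. It expected the furan rings to spread the charge building on N5, N4 and C6.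

The forecaster judged N5-N8 to be the weaker of the two ring bonds. It expected conjugation with the furan ring to reinforce C6-N3, and it expected N5-N8 to change before C6-N3. The forecaster reasoned that a step this endothermic should have a late transition state that should resemble the products. It expected a single stage through one saddle with no intermediate.

In the calculation, the level is B3LYP-D3(BJ)/def2-SVP in the gas phase and the energies are given in electronic energy, unless something else is named; a barrier is counted from the minimum at the reactant end of the path. By bond order is meant the Wiberg bond order in the IAO basis, by charge the IAO charge.

How do C6-N3 and N5-N8 stand on the way up? 23% into the stretch of the path in which the bonds change, the electronic energy at B3LYP-D3(BJ)/def2-SVP in the gas phase stands at 28.8 kcal/mol above the minimum at the reactant end of the path; C6-N3 is 1.42 Å long (bond order 1.11), N5-N8 is 1.77 Å long (0.79).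

Where does the transition state lie? The transition state comes at 53% of the stretch of the path in which the bonds change. On the bond orders there, the blind forecast that the transition state would be late holds: the two breaking bonds have made 66% of their change in bond order at the transition state, on average: by that measure (under 40% early, over 60% late) it is late; where it lies on the way, in per cent of the stretch, is another measure.

Do the two breaking bonds change one after the other? N5-N8 reaches half of its change at 32% of the stretch of the path in which the bonds change, and C6-N3 reaches half of its change at 47% of that stretch. Concerning the sequence, the blind forecast that N5-N8 would change before C6-N3 along the path has the numbers leaning for it: they put N5-N8 ahead, though not by enough on every measure for a firm call.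

And the shape of the path? The forecast that the path would run in one stage holds: along the path the bonds change in one stage.

How high is the climb? The calculation gives a barrier of 51.2 kcal/mol in electronic energy above the minimum at the reactant end of the path at ωB97M-V/def2-TZVP//B3LYP-D3(BJ)/def2-SVP in the gas phase. Beside it stands a barrier of 43.4 kcal/mol in electronic energy above the minimum at the reactant end of the path at B3LYP-D3(BJ)/def2-SVP in the gas phase. The blind forecast of 42.0 kcal/mol for the barrier in electronic energy above the minimum at the reactant end of the path at B3LYP-D3(BJ)/def2-SVP in the gas phase came out 1.4 kcal/mol too low, which counts as a hit.

What do C6-N3 and N5-N8 look like past the saddle? 97% into the stretch of the path in which the bonds change, the electronic energy at B3LYP-D3(BJ)/def2-SVP in the gas phase stands at 30.0 kcal/mol above the minimum at the reactant end of the path; C6-N3 is 2.39 Å long (bond order 0.09), N5-N8 is 2.53 Å long (0.08). The point at 97% of that stretch is not the path's end: its energy stands 8.7 kcal/mol above the minimum at the product end of the path. The step comes with a reaction energy of 21.3 kcal/mol in electronic energy between the minima at the two ends of the path at B3LYP-D3(BJ)/def2-SVP in the gas phase.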